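`CC(C)O[C:2](=[CH2:3])[N-:9][N+:1]#[C:5]c1ccccc1>>CC(C)O[C:2]1=[N:9][N:1]=[C:5](c2ccccc2)[CH2:3]1`

`c1ccc([C:5]#[N+:1][N-:9][C:2](c2cccnc2)=[CH2:3])cc1>>c1ccc([C:5]2=[N:1][N:9]=[C:2](c3cccnc3)[CH2:3]2)cc1`

Each of the two reactions drawn here, read from left to right, is a 1,5-electrocyclisation of an N-vinyl nitrile imine.

Same in the isopropoxy member and the 3-pyridyl member: a five-atom chain running C3, C2, N9, N1, C5, with a phenyl ring on C5. C3 is a terminal methylene carbon, double-bonded to C2. C2 is singly bonded to N9, which carries the formal negative charge. N9 is singly bonded to N1, which carries the formal positive charge, and N1 is triple-bonded to C5. Each reactant is neutral overall, with separated charges.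

The two ends of the chain meet: C5-C3 forms, and that is the one new bond. No bond breaks. The rest is a reshuffling of bond order along the chain: C2-C3 drops to a single bond, N9-C2 rises to a double bond, and C5-N1 drops to a double bond.

The changed group sits on C2. In the isopropoxy member, C2 carries an oxygen that bears an isopropyl group. In the 3-pyridyl member, C2 is joined directly to a ring carbon of a pyridine, at the ring's position three. C2 takes no new bond, but its bonds to C3 and N9 both change order, and it stands next to C3, one end of the new bond.

Each product is a neutral five-membered ring of C2, N9, N1, C5 and C3. The two nitrogens are adjacent, one double bond joins C2 to N9, another joins N1 to C5, and C3 is now a ring methylene between C2 and C5.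

The kind of energy and the level stay the same throughout: electronic energy, at B3LYP-D3(BJ)/def2-SVP; either member's barrier starts from the reactant at its lowest located minimum; each structure is the one optimised in the gas phase, with the solvent model added by a single-point calculation; no lower barrier is named where the two lie within 1.0 kcal/mol.

For the isopropoxy member the barrier in the gas phase is 14.6 kcal/mol, for the 3-pyridyl member it is 16.0 kcal/mol: the two lie 1.4 kcal/mol apart, and the isopropoxy member has the lower barrier.

The isopropoxy member comes to a barrier of 15.3 kcal/mol in a conductor-like polarizable continuum model of acetonitrile, the 3-pyridyl member to one of 16.1 kcal/mol: the two lie 0.8 kcal/mol apart, too close to call.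

The change from the gas phase to the conductor-like model of acetonitrile moves the isopropoxy member's barrier by +0.7 kcal/mol and the 3-pyridyl member's by +0.1 kcal/mol; the gap, the 3-pyridyl member's barrier less the isopropoxy member's, goes from +1.4 kcal/mol to +0.8 kcal/mol: a move of 0.6 kcal/mol.

With 86 pairs of 59 reactions of this class counted, 0.5 kcal/mol is the median size of a barrier's move and 0.4 kcal/mol that of a gap's; eight of ten gaps move by 0.7 kcal/mol or less; of the 41 pairs whose gap is called in the gas phase, the order in the conductor-like model of acetonitrile is the same in 29, the reverse in none and too close to call in 12; the count takes in this pair too.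

For a further pair of this class, take the gap in the gas phase as the estimate of the gap in the conductor-like model of acetonitrile, usually to within 0.7 kcal/mol; the barriers themselves move somewhat further: 0.5 kcal/mol in the median against 0.4 kcal/mol, less than twice as far; these numbers are on the change of medium alone, not on how true the continuum model is.

This pair's own move of the gap, 0.6 kcal/mol, lies within the 0.7 kcal/mol that covers eight cases of ten; and the order that is called in the gas phase cannot be called in the conductor-like model of acetonitrile.

How often such an estimate holds was counted on some computed cases of the class; for further cases it may hold less often.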